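The forecaster reasoned from `FC(F)(F)/[CH:6]=[CH:3]/[CH:9]=[CH2:2].Brc1ccc(C[CH:4]=[O:1])cc1>>FC(F)(F)[C@@H:6]1[CH:3]=[CH:9][CH2:2][C@@H:4](Cc2ccc(Br)cc2)[O:1]1` that the two molecules would pair badly. A sceptic first wants to know what is actually being drawn. The step drawn here, read from left to right, is a hetero-Diels-Alder reaction of a diene with a heterodienophile. Partner A is `[CH2:2]=[CH:9]/[CH:3]=[CH:6]/C(F)(F)F`, which bears C2, C3, C6 and C9, and partner B is `[O:1]=[CH:4]Cc1ccc(Br)cc1`, which bears O1 and C4.

What can be read off the structures alone? C2 is the open end of the diene, and C6 carries the trifluoromethyl group. C4 is the aldehyde carbon, double-bonded to O1, and a methylene group links it to the bromine-bearing benzene ring. Two bonds must form, C2-C4 and C6-O1. C9-C3 rises to a double bond. C2-C9 drops to a single bond, C3-C6 drops to a single bond and C4-O1 drops to a single bond. The new ring of the product holds six atoms: O1, C4, C2, C9, C3 and C6.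

How hard should this closure be? The forecaster reasoned that the trifluoromethyl group would drain electron density from the diene of partner A. It reasoned that the carbonyl group of partner B would be an electron-poor acceptor. With neither side complementing the other, the orbital interaction should be weak. Bringing two molecules together should also carry an entropy penalty. The forecaster concluded that both effects would push the barrier up.

And what of the two new bonds? The forecaster expected C2-C4 to be the more developed one because the reactive carbonyl carbon should meet the terminal carbon C2. C6-O1 should stay longer because the trifluoromethyl group on C6 should hold it back. The forecaster pictured a transition state standing centrally between reactants and product.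

Now each of these has to be tested. Does anything interrupt the path between its two ends? Along the path the bonds change in one stage.

The lengths come next. The path ends with C2-C4 measuring 1.53 Å at the product end of the path, and the saddle point has C2-C4 measuring 2.05 Å at the transition state. The forecast of 2.05 Å for C2-C4 turned out exactly right, which counts as a hit. On the oxygen side one finds C6-O1 measuring 1.40 Å at the product end of the path and C6-O1 measuring 2.02 Å at the transition state. The forecast of 2.30 Å for C6-O1 turned out 0.28 Å too long.

Distances leave a question open, and a second measure is needed. By bond order is meant the Wiberg bond order in the IAO basis, by charge the IAO charge, at B3LYP-D3(BJ)/def2-SVP. The bonds already drawn in the two partners carry a bond order of 1.42 for C9-C3 at the transition state and a bond order of 1.42 for C2-C9. On the remaining two stand a bond order of 1.45 for C3-C6 and a bond order of 1.43 for C4-O1. The new bonds show a bond order of 0.47 for C2-C4 and a bond order of 0.36 for C6-O1. How much of the journey does that represent? C2-C4 has covered 47% of the way to its product bond order, and C6-O1 has covered 37% of the way to its product bond order. On average the two forming bonds stand at 42% of their change in bond order, and the calculation adds a synchronicity of 0.87 at the transition state. The blind forecast that the transition state would be central holds: the transition state is central.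

Which orbital pairing deserves attention? The gap from the HOMO of partner B to the LUMO of partner A at B3LYP-D3(BJ)/def2-SVP, 4.9 eV, is smaller than the gap from the HOMO of partner A to the LUMO of partner B at B3LYP-D3(BJ)/def2-SVP, 6.2 eV. Does charge cross between the molecules on the way up? Partner A has given up 0.18 e of charge at the transition state, and partner B has taken up 0.18 e of charge at the transition state.

What remains is the price of reaching this geometry, and that needs a convention. The level is ωB97M-V/def2-TZVP//B3LYP-D3(BJ)/def2-SVP in the gas phase, the energies are given in free energy (low modes after Grimme, 1 M) and a barrier is counted from the separated molecules, unless something else is named. The cost can be split by pulling the saddle point apart into its two distorted molecules. The 27.6 kcal/mol of electronic energy to distort partner A, the 14.9 kcal/mol of electronic energy to distort partner B and the electronic interaction energy of -23.8 kcal/mol between them add up to the barrier of 18.7 kcal/mol in electronic energy above the separated molecules at B3LYP-D3(BJ)/def2-SVP in the gas phase.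

What does the whole step deliver at its end? The calculation arrives at a reaction energy that comes to -10.6 kcal/mol in free energy (low modes after Grimme, 1 M) between the separate, relaxed molecules of the two sides at ωB97M-V/def2-TZVP//B3LYP-D3(BJ)/def2-SVP in the gas phase.

Does a surrounding continuum touch the climb? The barrier, counted from the separated molecules, rises by 1.9 kcal/mol on the way from the gas phase into the SMD (solvation model based on density) continuum model of toluene, at B3LYP-D3(BJ)/def2-SVP, in electronic energy. For the other medium, the barrier, counted from the separated molecules, rises by 2.8 kcal/mol on the way from the gas phase into the SMD (solvation model based on density) continuum model of acetonitrile, at B3LYP-D3(BJ)/def2-SVP, in electronic energy.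

One question is left open: how high is the free-energy climb in the gas phase, method by method? On the geometries optimised at B3LYP-D3(BJ)/def2-SVP, the saddle point's and those of the minima on both sides, the barrier in free energy (low modes after Grimme, 1 M) above the separated molecules in the gas phase comes to 34.5 kcal/mol at B3LYP-D3(BJ)/def2-SVP, 39.9 kcal/mol at B3LYP-D3(BJ)/def2-TZVP, 32.6 kcal/mol at PBE0-D3(BJ)/def2-SVP, 37.9 kcal/mol at ωB97X-D/def2-SVP and 41.0 kcal/mol at ωB97M-V/def2-TZVP. The blind forecast of 34.0 kcal/mol for the barrier in free energy (low modes after Grimme, 1 M) above the separated molecules at ωB97M-V/def2-TZVP//B3LYP-D3(BJ)/def2-SVP in the gas phase turned out 7.0 kcal/mol too low.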